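Let us look at what sits on the reacting atoms in `C[N+:4](=[CH2:9])[N-:2]C(=O)C(F)(F)F.C[C:1]#[C:6]c1ccco1>>C[N:4]1[CH2:9][C:6](c2ccco2)=[C:1](C)[N:2]1C(=O)C(F)(F)F`. On the left, N2 carries a trifluoroacetyl group and a formal negative charge. Its neighbour N4 carries a methyl group and a formal positive charge, and C9 is a methylene end bonded to N4. In the other molecule, C1 carries a methyl group and C6 carries a furan ring. On the right we see two new bonds: C9-C6 forms and N2-C1 forms. C9-N4 drops to a single bond. C6-C1 is drawn triple on the left and double on the right. The product as drawn holds a five-membered ring. The step drawn here, read from left to right, is a 1,3-dipolar cycloaddition of an azomethine imine to an alkyne.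

How high is the climb, and how far down does the step go? The forecaster reasoned that the trifluoroacetyl group would spread the negative charge of the dipole and leave N2 less nucleophilic. It judged the internal alkyne a relatively poor partner for a dipole. The forecaster expected a barrier above those of unstabilized dipoles. It reasoned that turning pi bonds into two new bonds should make the step strongly downhill, and that the lost delocalization of the acyl group should temper this.

Now we turn to the calculation. The setting, unless another is named: electronic energy, ωB97M-V/def2-TZVP//B3LYP-D3(BJ)/def2-SVP, the gas phase, with a barrier measured from the separated molecules. We begin with the bare saddle point, and the calculation places it at a 10.2 kcal/mol barrier at ωB97M-V/def2-TZVP//B3LYP-D3(BJ)/def2-SVP in the gas phase, in electronic energy, above the separated molecules. The blind forecast of 19.0 kcal/mol for the barrier in electronic energy above the separated molecules at ωB97M-V/def2-TZVP//B3LYP-D3(BJ)/def2-SVP in the gas phase was 8.8 kcal/mol too high.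

Let us go through the kinds of energy one at a time. With zero-point energy we write down an 11.3 kcal/mol barrier at ωB97M-V/def2-TZVP//B3LYP-D3(BJ)/def2-SVP in the gas phase, in electronic energy with zero-point energy, above the separated molecules. Enthalpy comes next, with a 10.8 kcal/mol barrier at ωB97M-V/def2-TZVP//B3LYP-D3(BJ)/def2-SVP in the gas phase, in enthalpy, above the separated molecules. Free energy brings us to a 26.4 kcal/mol barrier at ωB97M-V/def2-TZVP//B3LYP-D3(BJ)/def2-SVP in the gas phase, in free energy (harmonic, 1 atm), above the separated molecules. At B3LYP-D3(BJ)/def2-SVP in the gas phase, free energy (harmonic, 1 atm) in place of electronic energy raises the barrier, counted from the separated molecules, by 16.2 kcal/mol. Low modes after Grimme give a 26.4 kcal/mol barrier at ωB97M-V/def2-TZVP//B3LYP-D3(BJ)/def2-SVP in the gas phase, in free energy (low modes after Grimme, 1 atm), above the separated molecules. The standard state of a free energy for dissolved molecules is the reference concentration assigned to each species, where a gas has a reference pressure. Moving to that standard state, we reach a 24.5 kcal/mol barrier at ωB97M-V/def2-TZVP//B3LYP-D3(BJ)/def2-SVP in the gas phase, in free energy (low modes after Grimme, 1 M), above the separated molecules.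

Where does the step lead? The path ends with a -46.3 kcal/mol reaction energy at ωB97M-V/def2-TZVP//B3LYP-D3(BJ)/def2-SVP in the gas phase, in electronic energy, between the minima at the two ends of the path. We also note a -45.9 kcal/mol reaction energy at B3LYP-D3(BJ)/def2-SVP in the gas phase, in electronic energy, between the minima at the two ends of the path. The two sides show a -59.4 kcal/mol reaction energy at ωB97M-V/def2-TZVP//B3LYP-D3(BJ)/def2-SVP in the gas phase, in electronic energy, between the separate, relaxed molecules of the two sides. The blind forecast of -50.0 kcal/mol for the reaction energy in electronic energy between the separate, relaxed molecules of the two sides at ωB97M-V/def2-TZVP//B3LYP-D3(BJ)/def2-SVP in the gas phase was 9.4 kcal/mol too high.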